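`CC(C)(C)[N+:8](=[CH2:6])[O-:3].N#C[C:7](C#N)=[CH2:2]`

Let us draw the ring of atoms in which the bonds change. It has five members: O3, N8, C6, C7 and C2. Three of them come from `CC(C)(C)[N+:8](=[CH2:6])[O-:3]`, where N8 carries a tert-butyl group and a formal positive charge, O3 carries the formal negative charge, and C6 is a methylene end doubly bonded to N8. The other two come from `N#C[C:7](C#N)=[CH2:2]`, where C7 bears both cyano groups and C2 is the methylene end of the double bond.

Now the product, `CC(C)(C)[N:8]1[CH2:6][C:7](C#N)(C#N)[CH2:2][O:3]1`. Two bonds form. C6-C7 is a new bond between the methylene carbon next to nitrogen and the carbon with the two cyano groups. O3-C2 is a new bond between the oxygen and the other methylene carbon. In the drawing, C6-N8 drops to a single bond, and C7-C2 drops to a single bond as well. The formal charges on nitrogen and oxygen are gone, and we have a saturated ring with nitrogen and oxygen as neighbours.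

So what do we want to know? How high is the barrier? Where along the path does the transition state lie? And do the two new bonds close together, or one after the other? We leave all three open and walk the path from the reactant end.

Two conventions need to be on the board. For the energies, the level is B3LYP-D3(BJ)/def2-SVP in the gas phase and the energies are given in electronic energy, unless something else is named; a barrier is counted from the complex of the two partners. For the bonding, charges are IAO charges and bond orders are Wiberg bond orders in the IAO basis.

We start near the reactant end and look at the two gaps that have to close, carbon to carbon and oxygen to carbon. 4% into the stretch of the path in which the bonds change, the electronic energy at B3LYP-D3(BJ)/def2-SVP in the gas phase stands at 1.3 kcal/mol above the complex of the two partners; C6-C7 is 2.83 Å long (bond order 0.05), O3-C2 is 2.22 Å long (0.19).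

Next we ask for the top of the profile. In the calculation, the transition state lies at 49% of the stretch of the path in which the bonds change. Its height comes out as a barrier in electronic energy above the complex of the two partners at B3LYP-D3(BJ)/def2-SVP in the gas phase that comes to 8.0 kcal/mol. A single-point energy on the same geometry gives a barrier in electronic energy above the complex of the two partners at ωB97M-V/def2-TZVP//B3LYP-D3(BJ)/def2-SVP in the gas phase that comes to 7.8 kcal/mol.

What do the two gaps look like right there, at the top? 49% into the stretch of the path in which the bonds change, the electronic energy at B3LYP-D3(BJ)/def2-SVP in the gas phase stands at 8.0 kcal/mol above the complex of the two partners; C6-C7 is 2.42 Å long (bond order 0.23), O3-C2 is 1.67 Å long (0.66).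

Now we go to the product end and look at the same two contacts again, with the ring close to the shape we drew for the product. 97% into that stretch the energy stands at -5.3 kcal/mol; C6-C7 is 1.71 Å long (bond order 0.80), O3-C2 is 1.45 Å long (0.94).

That leaves the question of sequence for the two new bonds, and we can put a mark on the path for each. For the carbon-oxygen contact, O3-C2 reaches half of its change at 39% of the stretch of the path in which the bonds change. For the carbon-carbon contact, C6-C7 reaches half of its change at 70% of that stretch. Is there a resting point anywhere between the two marks? The computed profile says that the path has a single stage. As for the sequence itself, along the path O3-C2 changes before C6-C7.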